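Start with the drawing: `c1n[cH:1][n:4][n:3][cH:7]1.COc1cccc(C[C:2]#[CH:6])c1>>COc1cccc(C[c:2]2[cH:7]cn[cH:1][cH:6]2)c1.[N:3]#[N:4]`. The ring of `c1[cH:7][n:3][n:4][cH:1]n1` has six atoms, three of them nitrogen. In it, C1 and C7 each carry one hydrogen and nothing else, and each is bonded to one of the two adjacent nitrogens, C1 to N4 and C7 to N3. The third ring nitrogen is bonded to C1 and to an unlabelled ring carbon, which in turn is bonded to C7. In the alkyne `[CH:6]#[C:2]Cc1cccc(OC)c1`, C6 is the end carbon with its hydrogen. C2 carries the methylene group, and that group links it to a benzene ring with a methoxy group.

Comparing the two sides, C7-C2 and C1-C6 are new bonds, while C7-N3 and N4-C1 break. N3 and N4 leave as `N#N`, and what stays behind is `COc1cccc(Cc2ccncc2)c1`, with a new ring that holds one nitrogen.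

Does a bicyclic adduct stop on the way as a minimum? How high is the barrier, and counted from where? How far does that number move with the method and the medium?

As drawn, from left to right, this step is a Diels-Alder reaction of a triazine or pyridazine with an alkyne in which dinitrogen leaves in the same kinetic step. From the saddle point the path followed at this level leads down to the aromatic ring and dinitrogen; at the bicyclic adduct's geometry, far below the saddle point, it crosses a nearly flat shelf, falling only a little, without stopping at a minimum: on this path cycloaddition and loss of dinitrogen are one step.

Now for the height of the pass. What follows is electronic energy at ωB97M-V/def2-TZVP on geometries from B3LYP-D3(BJ)/def2-SVP in the gas phase, with each barrier counted from the separated molecules, wherever nothing else is named. The step costs a barrier of 20.1 kcal/mol in electronic energy above the separated molecules at ωB97M-V/def2-TZVP//B3LYP-D3(BJ)/def2-SVP in the gas phase.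

That count starts from molecules apart. The path also has a complex of the two partners at its reactant end, and a count can start there. The same saddle point then carries a barrier of 28.4 kcal/mol in electronic energy above the complex of the two partners at ωB97M-V/def2-TZVP//B3LYP-D3(BJ)/def2-SVP in the gas phase. The gap between the two starting points can also be read at the level of the geometries: counted from the complex of the two partners the barrier in electronic energy at B3LYP-D3(BJ)/def2-SVP in the gas phase is 10.5 kcal/mol higher than counted from the separated molecules. Keep basis-set superposition in mind: with a double-zeta basis, partners that sit close use each other's basis functions, so the complex and the saddle point both come out a few kcal/mol too low relative to the separated molecules.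

What happens to the barrier when the method changes and the structures stay put? The barrier in electronic energy above the separated molecules in the gas phase, always with the saddle point and the minima on both sides as optimised at B3LYP-D3(BJ)/def2-SVP, comes to 16.0 kcal/mol at B3LYP-D3(BJ)/def2-SVP, 19.6 kcal/mol at B3LYP-D3(BJ)/def2-TZVP, 18.3 kcal/mol at M06-2X/6-311+G(d,p), 16.6 kcal/mol at M06-2X/6-31G(d) and 20.1 kcal/mol at ωB97M-V/def2-TZVP. Read against the level of the geometries, from B3LYP-D3(BJ)/def2-SVP to B3LYP-D3(BJ)/def2-TZVP//B3LYP-D3(BJ)/def2-SVP the barrier, counted from the separated molecules, rises by 3.6 kcal/mol; both barriers are in electronic energy in the gas phase. In the same way, from B3LYP-D3(BJ)/def2-SVP to M06-2X/6-311+G(d,p)//B3LYP-D3(BJ)/def2-SVP the barrier, counted from the separated molecules, rises by 2.3 kcal/mol; both barriers are in electronic energy in the gas phase. Then, from B3LYP-D3(BJ)/def2-SVP to M06-2X/6-31G(d)//B3LYP-D3(BJ)/def2-SVP the barrier, counted from the separated molecules, moves by 0.6 kcal/mol: the two values count as about the same; both barriers are in electronic energy in the gas phase.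

The medium comes next. For acetonitrile, the barrier, counted from the separated molecules, rises by 1.8 kcal/mol on the way from the gas phase into a conductor-like polarizable continuum model of acetonitrile, at B3LYP-D3(BJ)/def2-SVP, in electronic energy. With a second model of that solvent, the barrier, counted from the separated molecules, rises by 3.3 kcal/mol on the way from the gas phase into the SMD (solvation model based on density) continuum model of acetonitrile, at B3LYP-D3(BJ)/def2-SVP, in electronic energy. For a different solvent, the barrier, counted from the separated molecules, rises by 3.0 kcal/mol on the way from the gas phase into the SMD (solvation model based on density) continuum model of toluene, at B3LYP-D3(BJ)/def2-SVP, in electronic energy.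

What remains is where the step leads. The step has a reaction energy that comes to -96.0 kcal/mol in electronic energy between the minima at the two ends of the path at ωB97M-V/def2-TZVP//B3LYP-D3(BJ)/def2-SVP in the gas phase. The geometry level gives a reaction energy that comes to -93.0 kcal/mol in electronic energy between the minima at the two ends of the path at B3LYP-D3(BJ)/def2-SVP in the gas phase.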